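What sits on the atoms that change? In `COC(=O)C[n:4]1[n:7][c:1](C)[o:2][c:5]1=O` you find a methyl group on C1, a carbonyl oxygen on C5 and, on N4, a methylene carrying a methyl ester. The whole step as drawn is `COC(=O)C[n:4]1[n:7][c:1](C)[o:2][c:5]1=O>>COC(=O)C[N-:4][N+:7]#[C:1]C.O=[C:5]=[O:2]`. The step drawn here, read from left to right, is a loss of carbon dioxide from a 1,3,4-oxadiazol-2(3H)-one to a nitrile imine.

What are you looking at on the left? One molecule, with a five-membered ring of two adjacent nitrogens, one oxygen and two carbons, and with no formal charge anywhere. And on the right? Two molecules. One is `O=[C:5]=[O:2]`, made of C5, O2 and the carbonyl oxygen. The other is `COC(=O)C[N-:4][N+:7]#[C:1]C`, an open chain running through C1, N7 and N4, with a formal plus charge on N7 and a formal minus charge on N4.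

Which bonds are gone? C1-O2 breaks and N4-C5 breaks. Both are ring bonds, so the ring is cut at two places and the piece holding C5 and O2 comes away as its own molecule. Which bonds are new? You will find no pair of atoms joined on the right that was apart on the left. What you do find are two drawn changes of bond type: C5-O2 rises to a double bond, and C1-N7, double in the ring as drawn, rises to a triple bond.

In this class one molecule becomes two; for both reaction energies the reactant side's energy is taken off the product side's: a difference between the separate, relaxed molecules of the two sides; everything here is at B3LYP-D3(BJ)/def2-SVP in the gas phase, the geometries and harmonic frequencies too; 298.15 K, every species an ideal gas at 1 atm. The electronic reaction energy of this step, 48.3 kcal/mol, becomes 32.6 kcal/mol in free energy: the correction amounts to -15.7 kcal/mol. -13.0 kcal/mol is the entropy term by itself: splitting one molecule into two trades vibration for translation and rotation; zero-point energy and thermal enthalpy make up the other -2.7 kcal/mol of the correction. Taking every class together, over 8,144 computed steps in which one molecule becomes two, none larger than 24 non-hydrogen atoms, the correction has a median of -15.1 kcal/mol, and four in five lie between -17.1 kcal/mol and -13.3 kcal/mol; where no class is known, take 15.1 kcal/mol off the electronic reaction energy and keep a margin of 2.0 kcal/mol. That margin comes from the steps counted, most of which lose a small molecule, and does not hold for every class: many steps that split a molecule take off about 18 kcal/mol. For the 111 steps counted in this class alone the correction has a median of -16.4 kcal/mol and spans -16.9 kcal/mol to -15.7 kcal/mol in four cases of five; the step told here stands at the upper end of that range. The finer rule puts the reaction energy in free energy of a further step of the class at its electronic reaction energy less 16.4 kcal/mol, margin 0.7 kcal/mol, as far as that range reaches from the median; it is the correction's spread that the margin measures: how accurate the reaction energy is at this level is another matter. On this step the coarser rule gives 33.2 kcal/mol against 32.6 kcal/mol computed: 0.6 kcal/mol apart, inside the coarser rule's margin of 2.0 kcal/mol. The class's rule yields 48.3 kcal/mol less 16.4 kcal/mol, that is 31.9 kcal/mol, and leaves 0.7 kcal/mol to the computed 32.6 kcal/mol: inside the class's margin of 0.7 kcal/mol; on this step the rule by the count of molecules is the closer of the two.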